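In the reaction `CO[B:7](OC)[C@@H:3]1[CH:5]=[CH:6][C:9](c2ccco2)=[CH:1]1>>CO[B:7](OC)[C@H:5]1[CH:3]=[CH:1][C:9](c2ccco2)=[CH:6]1`, the reacting carbon C3 carries a dimethoxyboryl group through boron B7, along with one hydrogen and two ring neighbours, C5 and C1. The boron atom B7 holds two methoxy groups, and its third bond goes to C3. On one side of C3 stands C5, which bears one hydrogen and is double-bonded to C6, a carbon that also bears one hydrogen. On the other side stands C1, which bears one hydrogen and is double-bonded to C9. C9 carries a furan ring, joined through the ring carbon next to the furan oxygen. The link from C9 to C6 completes the five-membered carbon ring.

The step drawn here, read from left to right, is a [1,5]-sigmatropic shift of a boryl group around a cyclopentadiene ring. The two sides of this step are mirror images of one molecule, which a drawing without stereo marks does not show: the step is degenerate.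

The boron atom moves from C3 to the neighbouring ring carbon C5: B7-C3 breaks and B7-C5 forms. Within the ring, C5-C6 drops to a single bond and C9-C1 drops to a single bond. C3-C1 rises to a double bond and C6-C9 rises to a double bond. What is new in the product is the ring carbon C5 bearing B7 and one hydrogen, with C3 now an alkene carbon that bears a hydrogen and no boron.

Counted from the reactant at its lowest located minimum: electronic energies, gas phase, geometries from B3LYP-D3(BJ)/def2-SVP throughout. At B3LYP/def2-SVP this step's barrier is 15.6 kcal/mol, at B3LYP-D3(BJ)/def2-SVP 16.2 kcal/mol: a move by +0.6 kcal/mol. Of its class 92 steps are computed alike: for them that move has a median of +0.1 kcal/mol, and eight of ten lie between -0.9 kcal/mol and +0.8 kcal/mol: this step lies inside that span. In the median the class hardly moves, by +0.1 kcal/mol: what matters is the allowance; for a next step computed alike expect the barrier at B3LYP-D3(BJ)/def2-SVP within 1.0 kcal/mol of its barrier at B3LYP/def2-SVP plus the class's median: for eight of ten or more of the counted steps the allowance was enough. Left as they are, this step's two barriers are 0.6 kcal/mol apart; the sum comes to 15.7 kcal/mol with the median, 0.5 kcal/mol away: within the allowance. This step is one of the 92 steps counted.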